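Start with what sits on the reacting atoms, and read it off the drawing: `Clc1cccc(/[CH:1]=[S+:4]/[O-:9])c1.C[C:8]#[C:6]CC#N>>C[C:8]1=[C:6](CC#N)[C@@H:1](c2cccc(Cl)c2)[S:4][O:9]1`. As drawn, from left to right, this step is a 1,3-dipolar cycloaddition of a sulfine (a thiocarbonyl oxide) to an alkyne.

What do you see on the sulfine `[O-:9]/[S+:4]=[CH:1]/c1cccc(Cl)c1`? C1 carries one hydrogen and a phenyl ring, and that ring has a chlorine meta to C1. C1 is doubly bonded to S4, and S4 bears O9. The drawing gives S4 a formal positive charge and O9 a formal negative charge. C1, S4 and O9 make up a chain of three atoms, and its two ends are C1 and O9.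

Now the alkyne `C[C:8]#[C:6]CC#N`. Its triple bond joins C6 and C8. C8 carries a methyl group. C6 carries a methylene group, and that methylene bears the cyano group, so the two alkyne carbons have different substituents. Which end of the alkyne meets which end of the sulfine? As drawn, C1 meets C6, the carbon with the cyanomethyl arm, and O9 meets C8, the carbon with the methyl group. Two bonds form: C1-C6 and O9-C8. C1-S4 drops to a single bond, and the triple bond C6-C8 becomes a double bond.

What is new in the product `C[C:8]1=[C:6](CC#N)[C@@H:1](c2cccc(Cl)c2)[S:4][O:9]1`? It has a ring of five atoms, closed by those two new bonds, with a double bond inside it. C1 is now a stereocentre bearing hydrogen, the aryl ring, S4 and C6. C8 bears O9 and its methyl group, C6 bears C1 and the cyanomethyl arm, and the formal charges are gone.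

Counted from the separated molecules: electronic energies, gas phase, geometries from B3LYP-D3(BJ)/def2-SVP throughout. At B3LYP-D3(BJ)/def2-SVP this step's barrier is 8.0 kcal/mol, at B3LYP-D3(BJ)/def2-TZVP 15.4 kcal/mol: a move by +7.4 kcal/mol. Of its class 511 steps are computed alike: for them that move has a median of +8.2 kcal/mol, and eight of ten lie between +6.9 kcal/mol and +9.8 kcal/mol: this step lies inside that span. For a next step of this class computed alike: add the class's median to the barrier at B3LYP-D3(BJ)/def2-SVP and allow for 1.6 kcal/mol: so near the sum came to the barrier at B3LYP-D3(BJ)/def2-TZVP in eight of ten or more of these steps. Held against this step: the sum, 16.2 kcal/mol, lies 0.8 kcal/mol from the barrier at B3LYP-D3(BJ)/def2-TZVP, 15.4 kcal/mol: inside the allowance.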